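In `Brc1ccc([CH2:3][OH:9])cc1.C/[CH:8]=[N:1]/C>>Brc1ccc([CH:3]=[O:9])cc1.C[CH2:8][NH:1]C`, C3 carries an aryl ring with bromine para to that carbon, and the imine has a methyl group at each end, one on C8 and one on N1. As drawn, from left to right, this step is an uncatalysed transfer of two hydrogens from an alcohol to an imine. On the left stands the para-bromobenzyl alcohol `[OH:9][CH2:3]c1ccc(Br)cc1`: C3 holds O9, H3, a further hydrogen and the ring, and O9 holds H9. Beside it stands the imine `C/[CH:8]=[N:1]/C`, in which C8 bears one hydrogen and is doubly bonded to N1, and N1 bears no hydrogen. On the right stand the aldehyde `[O:9]=[CH:3]c1ccc(Br)cc1` and the amine `C[CH2:8][NH:1]C`, ethylmethylamine. H3 passes from C3 to C8, and H9 passes from O9 to N1. H3-C3 breaks and O9-H9 breaks; H3-C8 forms and H9-N1 forms. C3-O9 rises to a double bond, and C8-N1 drops to a single bond. In the aldehyde, C3 bears one hydrogen, the ring and O9, and O9 bears no hydrogen. In the amine, C8 bears the former H3, a further hydrogen, a methyl group and N1, and N1 bears the former H9 and a methyl group.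

A reaction energy is the difference between the separate, relaxed molecules of the two sides; one set of geometries, optimised at B3LYP-D3(BJ)/def2-SVP, serves both levels; all energies are electronic energies in the gas phase. From M06-2X/def2-TZVP to ωB97M-V/def2-TZVP this step's reaction energy goes from -5.0 kcal/mol to -6.0 kcal/mol: the reaction energy shifts by -1.0 kcal/mol. Over 168 counted steps of this class, the shift has a median of -1.2 kcal/mol, eight of ten from -1.6 kcal/mol to -0.9 kcal/mol; this step is among those counted and lies inside that span. For a further step of this class, the estimate of the reaction energy at ωB97M-V/def2-TZVP is the value at M06-2X/def2-TZVP less 1.2 kcal/mol, with a margin of 0.4 kcal/mol, as far as that span reaches from the median; it is the shift's spread that the margin measures: how near either level comes to the true value is another matter. Worked on this step, -5.0 kcal/mol less 1.2 kcal/mol makes -6.2 kcal/mol, where ωB97M-V/def2-TZVP gives -6.0 kcal/mol, 0.2 kcal/mol away, inside the margin.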